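Which bonds have to be made and broken in `CC(=O)[N-:2]/[N+:9](C)=[N:4]/C.CC[C:7]#[CH:6]>>CC[C:7]1=[CH:6][N:2](C(C)=O)[N:9](C)[N:4]1C`?

As drawn, from left to right, this step is a 1,3-dipolar cycloaddition of an azimine to an alkyne.

What does the first molecule bring? In `C/[N:4]=[N+:9](\C)[N-:2]C(C)=O` three nitrogen atoms stand in an open chain, N2, N9 and N4, with N9 in the middle. N2 is one end of the chain: it carries the formal negative charge and is bonded to the carbonyl carbon of an acetyl group. N9 carries the formal positive charge and a methyl group. N4 is the other end: it has a methyl group and a double bond to N9.

What does the second molecule bring? `[CH:6]#[C:7]CC` is a terminal alkyne with a triple bond between C7 and C6. C6 is the end of the chain and bears one hydrogen. C7 bears an ethyl group.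

Which end of the nitrogen chain meets which alkyne carbon? N4-C7 forms, joining the nitrogen with the methyl group to the carbon with the ethyl group. N2-C6 forms in the same step, joining the nitrogen with the acetyl group to the carbon with the hydrogen.

What happens to the bonds already present? N4-N9 drops to a single bond. C7-C6, a triple bond in the alkyne, is a double bond in the product. N9-N2 is drawn as a single bond on both sides. As drawn, no bond breaks.

What is new in the product? `CC[C:7]1=[CH:6][N:2](C(C)=O)[N:9](C)[N:4]1C` holds a ring of N2, N9, N4, C7 and C6, closed by the two new bonds, and it carries no formal charge on any nitrogen.

B3LYP-D3(BJ)/def2-SVP for energies, geometries and harmonic frequencies alike, ideal gases at 298.15 K and 1 atm each; in this class two molecules meet at the saddle point, and barriers count from the separated molecules.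

A Gibbs free energy of activation adds to the electronic barrier the changes in zero-point energy, thermal enthalpy and, times minus the temperature, entropy.

7.4 kcal/mol in electronic energy, 22.1 kcal/mol in free energy: a correction of +14.7 kcal/mol.

By itself the entropy term is +14.1 kcal/mol: two molecules that moved freely are one unit at the saddle point, and that motion is now vibration.

In the 338 reactions counted for this class the median correction is +13.7 kcal/mol, four in five from +12.1 kcal/mol to +14.7 kcal/mol; here it lies at the upper end of that range.

A margin of 1.6 kcal/mol around the electronic barrier plus 13.7 kcal/mol took in at least four in five of these reactions: keep it for a further reaction.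

This reaction's own sum, 21.1 kcal/mol, misses the computed 22.1 kcal/mol by 1.0 kcal/mol: inside the margin.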